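The carbons whose bonds have to change carry their atom labels in the reaction as drawn, `c1ccc([C:3]2=[CH:4][CH2:9]C[CH2:8]2)nc1>>c1ccc([C:3]2=[CH:8]C[CH:9]=[CH:4]2)nc1.[H][H]`. H8-H9 is the one bond that forms outright; C8-H8 and C9-H9 are the two that break. The reactant is a cyclopentene that carries on C3 a six-membered ring with one nitrogen, attached through the carbon next to that nitrogen. Its ring of five carbons runs from C3 to C4, on to C9, through an unlabelled methylene carbon to C8, and back to C3. C3 and C4 are the alkene carbons, and C4 bears one hydrogen. C8 and C9 are methylene carbons, and the unlabelled carbon lies between them. Each of these two gives up one hydrogen and keeps the other: H8 leaves C8, and H9 leaves C9. The two departing atoms end up as one molecule of hydrogen, the second product. Counting hydrogens checks the drawing: the ring carbons carry seven in the reactant and five in the product.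

What happens to the ring bonds? C8 and C9 each have to find a double bond in the ring. C8-C3 is a single bond in the reactant and rises to a double bond. C4-C9 is also a single bond in the reactant and rises to a double bond. C3-C4, the one double bond of the reactant ring, drops to a single bond. C3 thus swaps C4 for C8 as its partner, and C4 swaps C3 for C9. The product ring is a cyclopentadiene with two double bonds, and the unlabelled carbon remains its one methylene carbon. No bond of the nitrogen-bearing ring is drawn differently on the two sides. All of these changes belong to one step, and the question is how high its saddle point lies.

Each number in a solvent rests on single points at the gas-phase geometries, in electronic energy at B3LYP-D3(BJ)/def2-SVP, and is set against the gas phase; the barrier is counted from the minimum at the reactant end of the path; up to 0.5 kcal/mol counts as about the same. For this step the calculation gives a barrier of 60.9 kcal/mol in the gas phase. With the conductor-like model, acetonitrile lowers the barrier by 0.5 kcal/mol; toluene lowers it by 0.3 kcal/mol: both count as about the same as in the gas phase. With SMD, acetonitrile lowers the barrier by 0.2 kcal/mol; toluene raises it by 0.1 kcal/mol: both count as about the same as in the gas phase. Which of the two continuum models is used, the conductor-like one or SMD, moves the barrier by no more than 0.5 kcal/mol for either solvent. C3 carries the nitrogen-bearing ring on both sides of the reaction. Charges are IAO charges. The named atoms are the ring carbons C3, C4, C8 and C9 and the hydrogens H9 and H8; at them C8-H8 and C9-H9 break, H8-H9 forms, C8-C3 and C4-C9 rise to double bonds, and C3-C4 drops to a single bond. At the transition state the named atoms bear 0.36 e less charge, signs aside, than at the reactant end of the path. Of every 100 steps computed alike whose named atoms bear over 0.10 e less charge, signs aside, at the transition state, acetonitrile in the conductor-like model lowers the barrier in 31, leaves it about the same in 36 and raises it in 33: this step is one of the 36 with about the same barrier; in SMD acetonitrile leaves this step's barrier about the same.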